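The bonds to be made in `CC(=O)[C:5]#[N+:9][S-:6].c1coc([CH:7]=[O:3])n1>>CC(=O)[C:5]1=[N:9][S:6][O:3][C@@H:7]1c1ncco1` are C5-C7 and S6-O3, and none breaks as drawn. The step drawn here, read from left to right, is a 1,3-dipolar cycloaddition of a nitrile sulfide to a carbonyl group. This way round is one of two ways in which these two partners could add; calculation alone does not settle which way such partners take in an experiment. The nitrile sulfide `CC(=O)[C:5]#[N+:9][S-:6]` presents three reacting atoms in a chain: C5 is triply bonded to N9, which bears the formal positive charge, and N9 is bonded to S6, which bears the formal negative charge. An acetyl group stands on C5. The aldehyde `[O:3]=[CH:7]c1ncco1` has its carbon, C7, double-bonded to O3 and carrying one hydrogen; C7 is attached to the ring carbon that lies between the oxygen and the nitrogen of an oxazole ring. In the product `CC(=O)[C:5]1=[N:9][S:6][O:3][C@@H:7]1c1ncco1`, C5-C7 joins the nitrile carbon to the aldehyde carbon, and S6-O3 joins the sulfur to the aldehyde oxygen. C7-O3 drops to a single bond, and C5-N9 is drawn as a double bond. Neither formal charge remains. The new ring has five members: C5, N9, S6, O3 and C7. C7 is drawn as a stereocentre, bearing hydrogen and the oxazole ring. The level is B3LYP-D3(BJ)/def2-SVP throughout, and the kind of energy is electronic; as its zero a barrier has the separated molecules; the structures are the gas-phase ones throughout, and a solvent model is laid on them in single-point calculations. This step's barrier stands at 10.5 kcal/mol in the gas phase and at 12.2 kcal/mol in a conductor-like polarizable continuum model of toluene; that makes a shift of +1.7 kcal/mol. Among the steps counted for the class, 52 in all, a median shift of +1.9 kcal/mol is found, and a span of +1.2 kcal/mol to +2.7 kcal/mol for eight of ten; this step, itself not counted, lies within that span; the remark given above for this step is of the kind for which most steps were kept out of such counts. Turning to a further step of this class, the estimate of the barrier in the conductor-like model of toluene is the value in the gas phase plus 1.9 kcal/mol, in most cases within 0.8 kcal/mol, the span's greatest distance from the median; that margin is on the change of medium alone. With this step's own numbers the rule reads 10.5 kcal/mol plus 1.9 kcal/mol, or 12.4 kcal/mol; the barrier computed in the conductor-like model of toluene is 12.2 kcal/mol, a distance of 0.2 kcal/mol, inside the margin; had nothing been added, 1.7 kcal/mol would lie between the two.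

How often such an estimate holds was counted on some computed cases of the class; for further cases it may hold less often.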